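`CCC[n:9]1[n:6][n:3][c:2](-c2ccccc2)[n:4]1`

Two bonds have to be broken, C2-N3 and N9-N6, in the reaction as drawn: `CCC[n:9]1[n:6][n:3][c:2](-c2ccccc2)[n:4]1>>CCC[N-:9][N+:4]#[C:2]c1ccccc1.[N:6]#[N:3]`. The step drawn here, read from left to right, is a loss of dinitrogen from a 2,5-disubstituted tetrazole to a nitrile imine.

One molecule stands on the left of the arrow and two on the right. The reactant, `CCC[n:9]1[n:6][n:3][c:2](-c2ccccc2)[n:4]1`, has a five-membered ring of four nitrogen atoms and one carbon atom. Going round that ring, the atoms run N9, N6, N3, C2, N4 and then back to N9. The one carbon atom, C2, thus lies between N3 and N4, and N6 lies between N9 and N3. Two substituents stand outside the ring: a propyl group on N9, joined through a methylene end, and a phenyl group on C2. N6, N3 and N4 carry no substituent, and no atom of the reactant bears a formal charge as drawn.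

The two bonds that break share no atom, and they cut the ring into two parts: N6 and N3 in one, and N9, N4 and C2 in the other. The step joins no pair of atoms that were apart in the reactant. N6 and N3 leave as dinitrogen, `[N:6]#[N:3]`, with N6-N3 drawn as a triple bond. The other part is the open chain `CCC[N-:9][N+:4]#[C:2]c1ccccc1`. In it C2-N4 is drawn as a triple bond, C2 bears the phenyl group, N4 bears a formal positive charge, and N9, still carrying the propyl group, bears a formal negative charge.

On geometries from B3LYP-D3(BJ)/def2-SVP throughout: electronic energies in the gas phase, with barriers from the minimum at the reactant end of the path. At B3LYP-D3(BJ)/def2-SVP this step's barrier is 44.3 kcal/mol, at B3LYP-D3(BJ)/def2-TZVP 40.7 kcal/mol: a move by -3.6 kcal/mol. Its class, 40 steps computed alike, has a median of -3.4 kcal/mol for that change, with eight of ten from -3.6 kcal/mol to -3.3 kcal/mol: this step lies at the lower edge of that span. For a next step of this class computed alike: add the class's median to the barrier at B3LYP-D3(BJ)/def2-SVP and allow for 0.2 kcal/mol: so near the sum came to the barrier at B3LYP-D3(BJ)/def2-TZVP in eight of ten or more of these steps. Held against this step: the sum, 40.9 kcal/mol, lies 0.2 kcal/mol from the barrier at B3LYP-D3(BJ)/def2-TZVP, 40.7 kcal/mol: inside the allowance.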